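Notes to self on one step, read off the drawing. In `C1CC1[N+:3](=[CH2:8])[O-:7]` N3 carries a cyclopropyl ring, the methylene end C8 and the oxygen O7, with a formal plus charge on N3 and a formal minus charge on O7. In `c1cc([C:1]#[CH:9])co1` a furan ring sits on C1, attached through a ring carbon one atom removed from the ring oxygen, and C9 at the other alkyne end carries a hydrogen. So the carbon that meets C8 bears a hydrogen, and the carbon that meets O7 bears the furan ring. The drawn result is `c1cc([C:1]2=[CH:9][CH2:8][N:3](C3CC3)[O:7]2)co1`.

The step drawn here, read from left to right, is a 1,3-dipolar cycloaddition of a nitrone to an alkyne.

Two bonds form: C8-C9 and O7-C1. The product holds a five-membered ring. Its members are C1, C9, C8, N3 and O7, with the cyclopropyl ring still on N3 and the furan ring still on C1. C8-N3 drops to a single bond. C9-C1 is drawn triple on the left and double on the right, and the right side of the drawing has lost the formal charges.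

Two conventions for everything from here on. Unless something else is named, an energy here is an electronic energy at B3LYP-D3(BJ)/def2-SVP in the gas phase and a barrier is counted from the complex of the two partners. Bond orders are Wiberg bond orders in the IAO basis and charges are IAO charges.

Now walk the path from the reactant end, keeping an eye on C8 and C9 on one side of the new ring and on O7 and C1 on the other. For C8-C9 and O7-C1 on the climb, the calculation says that once 24% of the stretch of the path in which the bonds change lies behind, the electronic energy at B3LYP-D3(BJ)/def2-SVP in the gas phase has come to 12.4 kcal/mol above the complex of the two partners; C8-C9 measures 2.35 Å (bond order 0.17), O7-C1 measures 2.38 Å (0.13).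

Where does the transition state lie on this path? The transition state is reached at 39% of the stretch of the path in which the bonds change.

How high is it? The calculation gives a barrier that comes to 15.1 kcal/mol in electronic energy above the complex of the two partners at B3LYP-D3(BJ)/def2-SVP in the gas phase. Beside it stands a barrier that comes to 18.2 kcal/mol in electronic energy above the complex of the two partners at ωB97M-V/def2-TZVP//B3LYP-D3(BJ)/def2-SVP in the gas phase.

How far have the two forming bonds come at the transition state? Early or late is judged here by the bond orders: on average the two forming bonds have come 32% of their way at the transition state (early under 40%, late over 60%), which makes it early; the place on the way, in per cent of the stretch, is a second measure. Along the path the bonds change in one stage.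

Where do C8-C9 and O7-C1 stand on the product side of the transition state? In the calculation, once 73% of the stretch of the path in which the bonds change lies behind, the electronic energy at B3LYP-D3(BJ)/def2-SVP in the gas phase has come to 5.1 kcal/mol below the complex of the two partners; C8-C9 measures 1.63 Å (bond order 0.90), O7-C1 measures 1.89 Å (0.66).

In the calculation, the path goes on beyond the point at 73% of that stretch: the energy there is still 34.7 kcal/mol above the minimum at the product end of the path. The computed step carries a -39.8 kcal/mol reaction energy in electronic energy between the minima at the two ends of the path at B3LYP-D3(BJ)/def2-SVP in the gas phase.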